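Bonds to make and break in `CCOC(=O)[C@:4](C)([CH2:6][CH:3]=[CH2:2])[CH:7]=[CH2:5]>>CCOC(=O)/[C:4](C)=[CH:7]/[CH2:5][CH2:2][CH:3]=[CH2:6]`: C2-C5 is the new bond, and C6-C4 breaks. As drawn, from left to right, this step is a Cope rearrangement.

Left side, atom by atom. The reactant is an open-chain diene built around C4, a quaternary carbon and the one stereocentre as drawn. C4 carries four different groups: a methyl group, an ethyl ester group attached through its carbonyl carbon, an allyl arm starting at C6 and a vinyl arm starting at C7. In the allyl arm, C6 is a methylene, C3 bears one hydrogen, and C2 is the terminal methylene of the double bond between C2 and C3. In the vinyl arm, C7 bears one hydrogen, and C5 is the terminal methylene of the double bond between C7 and C5. Walking along the chain from C2 gives C3, C6, C4, C7 and C5: six carbons, a double bond at each end, and C6-C4 in the middle.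

Right side: the product is again an open chain. C4-C7 rises to a double bond. C7-C5 drops to a single bond. C2-C3 drops to a single bond as well, and C3-C6 rises to a double bond. C6 is now the terminal methylene of the product's vinyl end, while C5 and C2 are the two methylenes of the link between the double bonds. C4 still holds the methyl group and the ester group, and the stereocentre there is gone. The ester group now stands directly on the double bond between C4 and C7, trans to C5 across it as drawn.

What the reacting atoms bear: both ends of the new bond, C2 and C5, are unsubstituted methylenes. The breaking bond joins the methylene C6 to the quaternary C4. All the substituents on the six reacting atoms sit on C4, which has the methyl group and the ester carbonyl carbon directly attached. The ethyl group hangs on the ester oxygen. C3 and C7 carry one hydrogen each. At the saddle point the six reacting atoms form a ring, a chair, with the ester carbonyl group s-cis to the developing double bond between C4 and C7.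

Counted from the minimum at the reactant end of the path, the energies are electronic, at B3LYP-D3(BJ)/def2-SVP in the gas phase; how far a bond has come is measured by the share made of its change in Wiberg bond order from end to end of the path. This step's barrier is 25.6 kcal/mol and its reaction energy -7.5 kcal/mol. The saddle point in numbers: C2-C5 2.21 Å (bond order 0.38) and C6-C4 2.16 Å (bond order 0.41). On the mean the two forming and breaking bonds have come 48% of their way at the saddle point; the 509 steps of its class computed alike show a median of 49%, eight of ten between 47% and 53%: this step lies at the lower edge of that span, within a point of its end. Up to a reaction energy of -2.0 kcal/mol, their median, these steps make up the half with the lower reaction energies, with saddle points at a median of 48%; the other half at 50%: in this class the bonds have come less far at the saddle points of the steps with the lower reaction energies; this step is of the half with the lower reaction energies. Taken class by class, 87 classes computed alike: the classes' saddle points lie at a median of 27% in the third with the most downhill median reaction energies (-107.9 kcal/mol to -31.5 kcal/mol), 39% in the middle third, 51% in the third at the uphill end (-9.5 kcal/mol to +39.7 kcal/mol); this step's class, at -2.0 kcal/mol, belongs to the last third; for related steps textbooks know this direction, the more downhill the earlier the saddle point, as the Hammond postulate. On a next step of this step's class allow for 4 points to either side of the class's median: eight of ten or more of its steps lie within that; less far the lower that next step's reaction energy. B3LYP-D3(BJ)/def2-SVP puts this step's barrier too low: on the same geometries ωB97M-V/def2-TZVP gives 33.5 kcal/mol.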